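A: How high is the barrier for this hydride shift?

B: Let us read the drawing before we come to that. `Cc1[nH]c(=O)c(C(=O)c2ccccc2)cc1[C:3](C)=[O:6].[RuH2:5]<-1<-2(<-[NH:4](CC[P]2(C)C)CC[P]1(C)C)<-[C-]#[O+]>>Cc1[nH]c(=O)c(C(=O)c2ccccc2)cc1[C@H:3](C)[O-:6].[RuH+:5]<-1<-2(<-[C-]#[O+])<-[NH:4](CC[P]2(C)C)CC[P]1(C)C`

A: What kind of step do I have in front of me?

B: The step is the shift of a hydride from a pincer complex of ruthenium to a carbonyl group, as far as the ion pair. The carbonyl group in question belongs to the acetyl group, with C3 as its carbon and O6 as its oxygen. That acetyl group hangs on a six-membered pyridone ring, which also bears a methyl group and a benzoyl group. The source of energies and structures is OrbMol v2, a neural network potential.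

A: Then what sits on the metal?

B: In the starting complex Ru5 bears carbon monoxide and an amine pincer with two dimethylphosphino arms. Ru5 also bears H5 and a further hydride, and the pincer nitrogen N4 bears H4. In the drawing an arrow marks a bond for which the ligand gives both electrons.

A: And which atoms move?

B: As drawn, C3-H5 forms, and Ru5-H5 breaks. H5 is the atom to follow, and H4 on N4 is the one to watch beside it. The benzoyl group and the ring pass through the drawing unchanged.

A: The drawing leaves some things open. Do the partners begin apart or together?

B: The two molecules make up one complex at the start.

A: What becomes of H4, and does H5 let go of the metal fully?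

B: We reach those after the saddle point. Bond lengths at the start and the end are left out, as too few were checked.

A: What does the saddle point look like?

B: Follow H5 first. C3-H5 reads 1.62 Å in the transition structure, and at the saddle point Ru5-H5 stands at 1.77 Å. The angle Ru5-H5-C3 is 149° at the transition state. Now take H4. At the saddle point O6···H4 is 1.78 Å, and at the saddle point N4-H4 measures 1.03 Å. The angle N4-H4-O6 measures 160° in the transition structure. Two further contacts complete the picture. At the saddle point O6-C3 measures 1.25 Å, and at the transition state Ru5-N4 stands at 2.18 Å.

A: And at the end?

B: At the end H5 still bridges to Ru5, though the drawing shows no bond. At the end H4 is still on N4 and holds O6, and the two ions lie together as a pair. In the drawing C3 now carries the methyl group, the former H5, O6 and the ring, O6 carries the negative charge, and ruthenium carries the positive one.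

A: Back to my first question, then.

B: OrbMol v2 imitates ωB97M-V/def2-TZVPD, and a small network taught at that level on similar steps corrected its electronic energies. Electronic energies contain no zero-point energy, while a hydrogen moves in this step. Gas-phase electronic energy is meant, measured from the starting form. This step has a barrier of 7.9 kcal/mol. One conformer and arrangement of the partners was followed, and a lower one is not ruled out. The end lies 4.0 kcal/mol above the start, which leaves 3.9 kcal/mol for the reverse step. This is one step of the cycle, from a complex taken as formed.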